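`[H]/N=C\[CH:8](C)[CH:6](O)[C-:5]=[NH2+:9]`

The bonds to be made and broken lie among C8, C5 and C6 of `[H]/N=C\[CH:8](C)[CH:6](O)[C-:5]=[NH2+:9]>>[H]/N=C\[CH:8](C)/[C:5]([NH2:9])=[CH:6]\O`. The bonds that change in this step: a carbon-carbon bond forms, a carbon-carbon bond breaks, a carbon-carbon single bond becomes a double bond and a carbon-nitrogen double bond becomes a single bond; the members of its class, steps that start from one molecule, drawn from a public data set and recomputed here, share this pattern. Of a structure only the changing bonds, and which of them have an atom in common, decide on membership; 9 non-hydrogen atoms is the largest member's size.

What does the reactant hold at these atoms? C6 is bonded to both C8 and C5, and it bears a hydroxyl group and a hydrogen. C8 bears a methyl group, a hydrogen and an imine group, whose nitrogen carries one hydrogen. C5 has two neighbours, C6 and N9, and no hydrogen. It carries a formal negative charge. N9, with two hydrogens, carries a formal positive charge, and the two charged atoms are joined by the double bond C5-N9. The molecule as a whole is neutral as drawn.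

Which bonds change, and between which atoms? C8 is bonded to C6 in the reactant and to C5 in the product: C8-C5 forms and C8-C6 breaks. C5-N9 drops to a single bond, and C5-C6 rises to a double bond. At the saddle point, three of the four labelled atoms form a ring, and the fourth lies outside it.

What is new in the product? C5 now bears the amino group, C8 and the double bond to C6, while C6 bears the hydroxyl group and a hydrogen. No formal charge remains.

In this class one molecule passes through the saddle point; level, geometries and harmonic frequencies: B3LYP-D3(BJ)/def2-SVP; an ideal gas, 298.15 K, 1 atm; barriers count from the minimum at the reactant end of the path. The Gibbs free energy of activation is the electronic barrier plus the changes in zero-point energy and thermal enthalpy, plus the entropy term, which is minus the temperature times the change in entropy. A correction of -1.1 kcal/mol leads from this step's barrier of 33.8 kcal/mol in electronic energy to 32.7 kcal/mol in free energy. 114 steps of the class are counted: their median correction is -1.3 kcal/mol, and four of five run from -2.2 kcal/mol to -0.5 kcal/mol; this step's correction lies inside that range. Taking 1.3 kcal/mol off the electronic barrier of each of these steps gave the one in free energy to within 0.9 kcal/mol in at least four cases in five: the margin to keep. Here: 33.8 kcal/mol less 1.3 kcal/mol leaves 32.5 kcal/mol, against 32.7 kcal/mol computed: 0.2 kcal/mol apart, inside the margin.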